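Which bonds have to be made and broken in `CO[C:6]1=[CH:7][C@H:2]2[O:1][C:10](=O)[C@@H:11]1[C:9](C)=[C:8]2C(F)(F)F>>CO[c:6]1[cH:7][cH:2][c:8](C(F)(F)F)[c:9](C)[cH:11]1.O=[C:10]=[O:1]`?

The step drawn here, read from left to right, is a retro-Diels-Alder loss of carbon dioxide from the bicyclic adduct of a 2-pyrone and an alkyne.

Two bonds break: C11-C10 and C2-O1. No bond on the product side joins two atoms that are apart in the reactant.

What is the molecule on the left? The reactant `CO[C:6]1=[CH:7][C@H:2]2[O:1][C:10](=O)[C@@H:11]1[C:9](C)=[C:8]2C(F)(F)F` is built on a six-membered all-carbon ring. Its atoms run C2, C7, C6, C11, C9, C8, with double bonds at C6-C7 and C9-C8. C2 and C11 are its bridgeheads, and the lactone bridge between them runs from C2 through O1 and C10 to C11.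

What sits at the reacting atoms? C2 and C11 each carry one hydrogen. C10 is a carbonyl carbon, bonded to O1 and to its own carbonyl oxygen. On the ring, C6 bears a methoxy group, C7 a hydrogen, C9 a methyl group and C8 a trifluoromethyl group.

What stands on the right? The first product, `CO[c:6]1[cH:7][cH:2][c:8](C(F)(F)F)[c:9](C)[cH:11]1`, is a benzene ring whose six carbons are those of the ring on the left. C2 and C11 are now ring carbons bearing one hydrogen each, and the methoxy group on C6 stands para to the trifluoromethyl group on C8. The second product, `O=[C:10]=[O:1]`, is carbon dioxide, made of C10, its carbonyl oxygen and O1. O1-C10 rises to a double bond.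

Each reaction energy is taken between the separate, relaxed molecules of the two sides; all energies are electronic energies in the gas phase; one set of geometries, optimised at B3LYP-D3(BJ)/def2-SVP, serves both levels. At B3LYP-D3(BJ)/def2-SVP this step's reaction energy is -44.5 kcal/mol; at B3LYP-D3(BJ)/def2-TZVP it is -49.7 kcal/mol; that is a shift of -5.2 kcal/mol. Within the class, over 367 counted steps, shifts run from -6.1 kcal/mol to -4.8 kcal/mol in eight cases of ten, with a median of -5.2 kcal/mol; among those counted, this step lies inside that span. On a further step of the class, the class's rule gives its reaction energy at B3LYP-D3(BJ)/def2-TZVP as the one at B3LYP-D3(BJ)/def2-SVP less 5.2 kcal/mol, with a margin of 0.9 kcal/mol (how far the span above reaches from its median); that margin is on the change of level alone. Worked on this step, -44.5 kcal/mol less 5.2 kcal/mol makes -49.7 kcal/mol: the value at B3LYP-D3(BJ)/def2-TZVP, to the tenth. With the geometries unchanged, a better level, ωB97M-V/def2-TZVP, gives this step a reaction energy of -41.0 kcal/mol.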